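I start with the ring of five reacting atoms at the saddle point of this step: `Clc1ccc([N:6]=[N+:4]=[N-:9])cc1.C[C:3](C)=[CH:7]OC(F)(F)F>>C[C:3]1(C)[N:9]=[N:4][N:6](c2ccc(Cl)cc2)[C@@H:7]1OC(F)(F)F`. The five are N6, N4, N9, C3 and C7. I read the azide chain off the left side. N6 carries the chlorinated benzene ring. N4 is the central nitrogen, with the plus charge. N9 is the end nitrogen, with the minus charge. Now the alkene. C3 carries two methyl groups. C7 carries one hydrogen and the oxygen of the trifluoromethoxy group.

As drawn, from left to right, this step is a 1,3-dipolar cycloaddition of an azide to an alkene.

I fix the bond changes now. Two bonds form: N6-C7 and N9-C3. C7-C3 drops to a single bond. N6-N4 drops to a single bond. The product as drawn is a ring of five atoms, and C3 still holds both methyl groups.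

What does it cost to reach the saddle point? How much does that number depend on the level? The level is B3LYP-D3(BJ)/def2-SVP in the gas phase, the energies are given in electronic energy and a barrier is counted from the separated molecules, unless something else is named. The saddle point and the minima on both sides were optimised at B3LYP-D3(BJ)/def2-SVP, and every other level here is a single point on those structures. I write down a barrier that comes to 15.1 kcal/mol in electronic energy above the separated molecules at B3LYP-D3(BJ)/def2-SVP in the gas phase. Next I keep the functional and change the basis set, which gives a barrier that comes to 13.6 kcal/mol in electronic energy above the separated molecules at B3LYP-D3(BJ)/6-31G(d)//B3LYP-D3(BJ)/def2-SVP in the gas phase. Now I change the functional, and the calculation has a barrier that comes to 25.0 kcal/mol in electronic energy above the separated molecules at M06-2X/def2-TZVP//B3LYP-D3(BJ)/def2-SVP in the gas phase. One more name remains, with a barrier that comes to 24.5 kcal/mol in electronic energy above the separated molecules at ωB97X-D/def2-TZVP//B3LYP-D3(BJ)/def2-SVP in the gas phase.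

Where does the product lie against the starting molecules? I begin again with the level of the optimisation and note a reaction energy that comes to -30.7 kcal/mol in electronic energy between the separate, relaxed molecules of the two sides at B3LYP-D3(BJ)/def2-SVP in the gas phase. The same functional with the other basis set gives a reaction energy that comes to -32.4 kcal/mol in electronic energy between the separate, relaxed molecules of the two sides at B3LYP-D3(BJ)/6-31G(d)//B3LYP-D3(BJ)/def2-SVP in the gas phase. The next name brings a reaction energy that comes to -29.4 kcal/mol in electronic energy between the separate, relaxed molecules of the two sides at M06-2X/def2-TZVP//B3LYP-D3(BJ)/def2-SVP in the gas phase. I close this list with a reaction energy that comes to -29.8 kcal/mol in electronic energy between the separate, relaxed molecules of the two sides at ωB97X-D/def2-TZVP//B3LYP-D3(BJ)/def2-SVP in the gas phase.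

Back to the barrier. How large is each shift? I take the levels in the same order.

Going from B3LYP-D3(BJ)/def2-SVP to B3LYP-D3(BJ)/6-31G(d)//B3LYP-D3(BJ)/def2-SVP, in electronic energy in the gas phase, lowers the barrier, counted from the separated molecules, by 1.5 kcal/mol. Going from B3LYP-D3(BJ)/def2-SVP to M06-2X/def2-TZVP//B3LYP-D3(BJ)/def2-SVP, in electronic energy in the gas phase, raises the barrier, counted from the separated molecules, by 9.9 kcal/mol. Going from B3LYP-D3(BJ)/def2-SVP to ωB97X-D/def2-TZVP//B3LYP-D3(BJ)/def2-SVP, in electronic energy in the gas phase, raises the barrier, counted from the separated molecules, by 9.4 kcal/mol.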